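In `C1CC1C[CH2:4][N+:8]#[C-:6]>>C1CC1C[CH2:4][C:6]#[N:8]`, C4-C6 forms. C4-N8 breaks. As drawn, from left to right, this step is a rearrangement of an isocyanide to a nitrile.

The reactant is a single molecule of six carbon atoms and one nitrogen atom. At one end stands a three-membered carbon ring. One ring carbon carries a chain of two methylene groups, and the methylene bonded to nitrogen is C4. In the reactant, C4 bears two hydrogens and is bonded to the neighbouring methylene of the chain and to N8. N8 carries a formal positive charge and is joined by a triple bond to C6. C6 carries a formal negative charge, bears no hydrogen and has N8 as its one bonded neighbour. The chain therefore reaches the end group through nitrogen, and the carbon atom C6 stands at the end of the molecule.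

One molecule stands on each side of the arrow, and the product holds the atoms of the reactant. The triple bond between C6 and N8 is drawn on both sides. No bond of the ring changes, and neither does the bond between the two methylene groups or any bond to hydrogen. New in the product is C4-C6: C4 now bears C6 in the place of N8, C6 bears C4 and the triple bond, N8 bears the triple bond alone at the end of the molecule, and both formal charges are gone.

Electronic energies in the gas phase, barriers from the reactant at its lowest located minimum; both levels on geometries from B3LYP-D3(BJ)/def2-SVP. This step's barrier is 43.8 kcal/mol at B3LYP-D3(BJ)/def2-SVP and 38.0 kcal/mol at ωB97M-V/def2-TZVP: it moves by -5.8 kcal/mol. The class's own record, 192 steps computed alike: a median move of -5.0 kcal/mol, eight of ten from -5.7 kcal/mol to -4.8 kcal/mol: this step lies under the lower end of that span. In eight of ten or more of these steps the class's median, added to the barrier at B3LYP-D3(BJ)/def2-SVP, gave the barrier at ωB97M-V/def2-TZVP to within 0.7 kcal/mol: on a next step of the class computed alike allow for that much. On this step itself 43.8 kcal/mol with the median added gives 38.8 kcal/mol, 0.8 kcal/mol from the 38.0 kcal/mol at ωB97M-V/def2-TZVP: outside that allowance.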